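Which bonds have to be made and broken in `[CH:1]#[N+:2][O-:9].CC(=O)/[CH:8]=[CH:4]/C(F)(F)F>>CC(=O)[C@@H:8]1[CH:1]=[N:2][O:9][C@H:4]1C(F)(F)F`? C1-C8 and O9-C4 are the two bonds that form, and no bond breaks. C1-N2, a triple bond as drawn, drops to a double bond, and C8-C4, a double bond as drawn, drops to a single bond. N2-O9 is drawn as a single bond on both sides.

What does each partner bring? `[CH:1]#[N+:2][O-:9]` is a chain of three heavy atoms: C1 carries one hydrogen, N2 bears a formal positive charge and O9 bears a formal negative charge. C1 and O9 are the two ends of this chain. `CC(=O)/[CH:8]=[CH:4]/C(F)(F)F` has the double bond C8-C4, with an acetyl group on C8 and a trifluoromethyl group on C4, and each of these two carbons carries one hydrogen.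

Which end goes to which carbon? As drawn, C1 is joined to C8, the carbon with the acetyl group, and O9 is joined to C4, the carbon with the trifluoromethyl group. So the ends of the three-atom chain bridge the two carbons of the double bond.

What stands at the end of the step? Counting round `CC(=O)[C@@H:8]1[CH:1]=[N:2][O:9][C@H:4]1C(F)(F)F` gives C8, C1, N2, O9, C4 and back to C8, a ring of five atoms as drawn. C8 now has four different neighbours: its hydrogen, the acetyl group, C1 and C4. C4 also has four different neighbours: its hydrogen, the trifluoromethyl group, O9 and C8. The formal charges on N2 and O9 are gone in the product, and O9 has bonds to N2 and C4. Every atom of the two partners stands in the product, and C1, C8 and C4 each keep their hydrogen.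

What does the saddle point look like? At the transition state the reacting atoms form a ring of five atoms, and the carbonyl of the acetyl group is s-trans to the reacting double bond C8-C4. C1-C8 and O9-C4 both form in the same step.

No structure was relaxed in a solvent: each number there rests on single points at the gas-phase geometries and is set against the gas phase; energies are electronic, at B3LYP-D3(BJ)/def2-SVP, the barrier counted from the complex of the two partners; 0.5 kcal/mol or less counts as about the same.

For this step the calculation finds a barrier of 13.6 kcal/mol in the gas phase.

In the conductor-like model acetonitrile lowers the barrier by 0.3 kcal/mol and toluene lowers it by 0.1 kcal/mol: both count as about the same as in the gas phase.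

In SMD acetonitrile lowers the barrier by 0.7 kcal/mol and toluene lowers it by 0.1 kcal/mol: the second counts as about the same as in the gas phase.

For each solvent the two continuum models, the conductor-like one and SMD, give barriers within 0.5 kcal/mol of each other.

Charges are IAO charges.

The labelled atoms are C1, N2 and O9 of the three-atom chain and C8 and C4 of the carbon-carbon double bond, and the bonds that change at them are C1-C8, O9-C4, C1-N2, C8-C4 and N2-O9; the last changes in its computed bond order, though it is drawn as a single bond on both sides.

At the transition state the labelled atoms bear 0.21 e less charge, signs aside, than at the reactant end of the path.

Take 100 steps computed alike whose labelled atoms bear over 0.10 e less charge, signs aside, at the transition state: acetonitrile in the conductor-like model lowers the barrier in 31 of them, leaves it about the same in 36 and raises it in 33; this step is among the 36 with about the same barrier; in SMD acetonitrile lowers this step's barrier.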